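Let us begin with what stands on the board: `C=C[N:3]=[N+:1]=[N-:8].COC[CH:5]=[C:9](C)C>>C=C[N:3]1[N:1]=[N:8][C@H:5](COC)[C:9]1(C)C`. The azide chain runs N3, N1, N8, and N3 carries the vinyl group. In the alkene, C9 carries two methyl groups, while C5 carries one hydrogen and the methoxymethyl group. Two bonds form, N3-C9 and N8-C5, and a ring of five atoms closes. C9-C5 drops to a single bond, and N3-N1 drops to a single bond.

Now we write the second reaction beneath the first: `C=C[N:3]=[N+:1]=[N-:8].C[C:9](C)=[CH:5]C1OCCO1>>C=C[N:3]1[N:1]=[N:8][C@H:5](C2OCCO2)[C:9]1(C)C`. The azide is the same, and the two methyl groups stay on C9. The one change sits on C5, an atom that takes a new bond. In the first reaction, C5 holds a methylene carbon with one ether oxygen on it. In the second, C5 holds a ring carbon with two oxygens on it.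

What does this one swap do to the barrier? The forecaster reasoned that the barrier would respond mainly to how nucleophilic the alkene would be. The forecaster expected the acetal carbon to pull electron density from C5 more strongly than the ether oxygen one carbon further off. That pull should slightly raise the barrier of the 1,3-dioxolan-2-yl member. The forecaster argued that the branched ring on C5 would also be pushed toward the incoming azide. It concluded that the methoxymethyl member should have the lower barrier.

The setting, unless another is named: electronic energy, ωB97M-V/def2-TZVP//B3LYP-D3(BJ)/def2-SVP, the gas phase, with a barrier measured from the separated molecules. The blind forecast that the methoxymethyl member would have the lower barrier does not hold: the barrier in electronic energy above the separated molecules at ωB97M-V/def2-TZVP//B3LYP-D3(BJ)/def2-SVP in the gas phase for the 1,3-dioxolan-2-yl member, 18.3 kcal/mol, is lower than that for the methoxymethyl member, 19.7 kcal/mol. Set side by side, the barrier in electronic energy above the separated molecules at ωB97M-V/def2-TZVP//B3LYP-D3(BJ)/def2-SVP in the gas phase of the 1,3-dioxolan-2-yl member lies 1.4 kcal/mol below that of the methoxymethyl member. As to the size of that gap, the blind forecast of 1.5 kcal/mol for the gap by which the methoxymethyl member would lie below the other, both barriers taken in electronic energy above the separated molecules at ωB97M-V/def2-TZVP//B3LYP-D3(BJ)/def2-SVP in the gas phase, came out 2.9 kcal/mol too large.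

Next we turn to the transition states, where the reacting atoms form a ring of five atoms. How far apart are the atoms of the new bonds? In the optimised structures, N3-C9 at the transition state of the methoxymethyl member, 2.24 Å, is longer than N8-C5, 2.13 Å. The other member has its own pair: N3-C9 at the transition state of the 1,3-dioxolan-2-yl member, 2.22 Å, is longer than N8-C5, 2.14 Å.

Before we set the members against each other, a word on terms: by bond order is meant the Wiberg bond order in the IAO basis, by charge the IAO charge, at B3LYP-D3(BJ)/def2-SVP. Across the pair, the two members are about the same in the N3-C9 distance, the N8-C5 distance, the charge on N3, the charge on N8, the charge on C9 and the charge on C5, all at the transition state. On the position along the path, the transition state is early in both members.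

As for where the step ends, the reaction energy in electronic energy between the separate, relaxed molecules of the two sides at ωB97M-V/def2-TZVP//B3LYP-D3(BJ)/def2-SVP in the gas phase for the 1,3-dioxolan-2-yl member, -34.0 kcal/mol, is lower than that for the methoxymethyl member, -32.3 kcal/mol.

The last line on the board holds a 12.4 kcal/mol barrier in electronic energy above the separated molecules at B3LYP-D3(BJ)/def2-SVP in the gas phase for the methoxymethyl member and an 11.4 kcal/mol barrier in electronic energy above the separated molecules at B3LYP-D3(BJ)/def2-SVP in the gas phase for the 1,3-dioxolan-2-yl member.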